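Which bond forms and which bond breaks in this step? `[Pd+:5]([c:4]1nc(nc2n(cnc12)-c1ccc(cc1)N(C)C)C)(<-[OH:1][B-:3]([c:6]1cccs1)(O)O)<-[P:2](C(C)(C)C)(c1c(cccc1)-c1ccccc1)C(C)(C)C>>[Pd:5]([c:4]1nc(nc2c1ncn2-c1ccc(N(C)C)cc1)C)([c:6]1sccc1)(<-[OH:1][B:3](O)O)<-[P:2](c1ccccc1-c1ccccc1)(C(C)(C)C)C(C)(C)C` Pd5-C6 forms and C6-B3 breaks. The drawing shows a transmetalation from boron to palladium. The group that travels is the thienyl ring, held through C6, the carbon beside its sulfur. A neural network potential named OrbMol v2 provided the coordinates and energies. Start on the metal side: Pd5 holds O1 of the boronate and, through C4, a purine ring system with a methyl group on its pyrimidine part and a dimethylaminophenyl group on a nitrogen of its imidazole part. Pd5 carries biphenylyl di-tert-butylphosphine through P2. On the boron side, B3 carries the thienyl ring and hydroxyl groups, O1 among them. Where does the thienyl ring sit before the transfer begins? The drawing leaves it out, but C6 bridges B3 and Pd5 from the start. How far along is the transfer at each point? In the starting form Pd5-C6 is 2.31 Å, at the top of the barrier 2.16 Å, in the final form 2.03 Å. In the starting form C6-B3 is 1.67 Å, at the top of the barrier 1.93 Å. How do the atoms around the metal line up during the transfer? At the top of the barrier the four atoms on Pd5 pair off, C6 across from P2 and O1 across from C4. At the top of the barrier Pd5-C4 measures 1.97 Å; it is 1.96 Å in the starting form and 1.96 Å in the final form. Pd5-P2 runs from 2.35 Å through 2.37 Å at the top of the barrier to 2.45 Å. Pd5-O1 is 2.13 Å in the starting form and 2.14 Å at the top of the barrier. What becomes of boron once the ring leaves? The total of the angles between the oxygens at B3 goes from 331° in the starting form to 339° at the top of the barrier and to 360° in the final form. B3-O1 runs from 1.53 Å through 1.48 Å at the top of the barrier to 1.40 Å. The potential stands in for ωB97M-V with def2-TZVPD. Now we can turn to the energies. Gas-phase electronic energy is meant, measured from the first minimum. The forward path takes a climb of 5.7 kcal/mol to the saddle point. The barrier belongs to one initial conformer. Counted from the start, the final form is 8.7 kcal/mol lower. The final form faces a return barrier of 14.4 kcal/mol. The remaining steps of the cycle were not computed.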